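We start at the reactant end, with every bond still as drawn. On the board we have `C=[C:8]1[CH-:3][C@@H:6](C)[N@@H+:2]1N`, and we want to arrive at `C=[C:8](/[CH:3]=[CH:6]\C)[NH:2]N`. Let us read the reactant slowly. There is a ring of four atoms: N2, C6, C3 and C8. N2 carries the formal positive charge, a hydrogen and an amino group outside the ring. C3 carries the formal negative charge and one hydrogen. C6 holds a methyl group, and C8 holds a methylene group outside the ring.

Now the product. The ring is gone and we have an open chain, with N2 still attached to C8 and no formal charges left on any atom. One ring bond is missing there: N2-C6 breaks. In the drawing C3-C6 rises to a double bond. So the reacting atoms are all among the four atoms of the ring, and we draw the transition state as that ring coming open along one edge.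

What do we want to know? How long is N2-C6 at the points we stop at, and what bond order does it keep there? Where on the way does the transition state lie? How high is the barrier?

Two conventions go up in the corner of the board. For anything we say about bonding, bond orders are Wiberg bond orders in the IAO basis and charges are IAO charges. For anything we say about energy, barriers are counted from the minimum at the reactant end of the path; unless something else is named they are given in electronic energy, in the gas phase, at B3LYP-D3(BJ)/def2-SVP.

Our eyes stay on the edge of the ring between N2 and C6. The calculation gives a stop close to the start of the stretch: at 4% of the stretch of the path in which the bonds change the electronic energy at B3LYP-D3(BJ)/def2-SVP in the gas phase is 5.2 kcal/mol above the minimum at the reactant end of the path, with N2-C6 at 1.65 Å (bond order 0.82).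

Next we ask where the top of the profile is. According to the calculation, the transition state lies at 31% of the stretch of the path in which the bonds change. We also want to know where the opening edge reaches its midpoint, and the calculation tells us that N2-C6 is half changed at 41% of that stretch.

We walk on past both marks and look at the same edge again, at its length and at what is left of its bond order. There the calculation shows that at 49% of the stretch of the path in which the bonds change the electronic energy at B3LYP-D3(BJ)/def2-SVP in the gas phase is 7.6 kcal/mol above the minimum at the reactant end of the path, with N2-C6 at 2.00 Å (bond order 0.35).

That leaves the height of the top itself, which we write beside the profile. For the path as we have followed it the calculation gives a barrier of 11.3 kcal/mol in electronic energy above the minimum at the reactant end of the path at B3LYP-D3(BJ)/def2-SVP in the gas phase. On the same geometries the second calculation gives a barrier of 13.5 kcal/mol in electronic energy above the minimum at the reactant end of the path at ωB97M-V/def2-TZVP//B3LYP-D3(BJ)/def2-SVP in the gas phase.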